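`Clc1ncnc2c1ncn2[C@H]1C[C@H]2C[C@@H]1C[C:3]2=[O:6].[IrH+:7]1<-2<-3<-4<-5(<-[cH]6[cH-]5[cH]4[cH]3[cH]26)<-[NH2:1]CC[N:5]1S(c1ccc(cc1)C)(=O)=O>>Clc1ncnc2c1ncn2[C@H]1C[C@H]2C[C@@H]1C[C@H:3]2[OH:6].[Ir+:7]<-1<-2<-3<-45([N:5](CC[NH:1]5)S(=O)(=O)c5ccc(cc5)C)<-[cH-]5[cH]4[cH]1[cH]2[cH]35`

Start at the chlorine end of the drawing, where the chlorine sits on a pyrimidine ring. That ring is fused to an imidazole ring, and together they make a purine. A nitrogen of the imidazole part carries a norbornane cage. Further along the cage stands the ketone carbon C3, doubly bonded to O6. Cross now to the second partner and follow its chain from N5 through the carbons to N1, which carries H1. Both nitrogens are bonded to Ir7, and the walk ends on the metal, which also carries H7.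

Read the surroundings of the metal next. The ligands on Ir7 at the start include cyclopentadienyl and a tosylated ethylenediamine. Both geometries and energies were produced by OrbMol v2, which is a neural network potential. The charges drawn on the metal and on its ring cancel, and the complex is neutral. The two drawn molecules lie together as one complex at the start and at the end. The drawing shows a transfer of two hydrogens, one from iridium and one from nitrogen, to a carbonyl group. By the drawing, C3-H7 and O6-H1 form while Ir7-H7 and N1-H1 break.

The drawing leaves these questions open. How far has H7 travelled from Ir7 to C3 at the top, and has H1 left N1 by then? Does the carbonyl group keep its length at the top, and how do the bonds from the metal to the nitrogens respond?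

Each point of the step now answers in turn, from the outset through the top to the finish. Follow the departing atoms first. Ir7-H7 is 1.59 Å at the outset and 1.86 Å at the top. N1-H1 passes from 1.02 Å at the outset to 1.22 Å at the top. Turn to the arriving atoms. At the top C3-H7 is 1.22 Å, at the finish 1.10 Å. O6-H1 is 0.97 Å at the finish. Taken together, the moving hydrogens give this picture. The hydride still bridges metal and carbon at the transition state, nearer to carbon, while the proton is on the move. At the top the angle Ir7-H7-C3 comes to 153°. No length is given for O6-H1 in the transition structure, where the method is less certain. The carbonyl group answers the next question. At the outset O6-C3 is 1.21 Å, at the top 1.32 Å, at the finish 1.41 Å. The nitrogens on the metal answer the last. Ir7-N1 stands at 2.08 Å at the top, against 2.14 Å at the outset and 1.94 Å at the finish. At the top Ir7-N5 stands at 2.07 Å; it is 2.09 Å at the outset and 2.02 Å at the finish.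

Turn from shape to energy. OrbMol v2 was fitted to ωB97M-V/def2-TZVPD; a small network taught at this level on like steps corrected its electronic energies. How far must the complex climb, and where does it stop? The zero is the starting minimum, in gas-phase electronic energy. The step has a barrier of 26.3 kcal/mol. The start is one located arrangement of the partners, in one conformer, which need not be the lowest. The step ends 9.2 kcal/mol above its start. From the finish the complex faces an activation barrier of 17.1 kcal/mol for the way back. Electronic energies hold no zero-point energy, while a hydrogen moves in this step.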